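What happens when these two molecules meet in `Cl[C:7]([CH:6]=[CH2:3])=[CH2:5].C[CH:8]=[S:1]>>C[C@@H:8]1[CH2:5][C:7](Cl)=[CH:6][CH2:3][S:1]1`?

Start with the groups on the reacting atoms. C7 bears the chlorine and is joined to the methylene end C5. C6 carries a hydrogen and is joined to the other methylene end, C3. C8 bears a methyl group and a hydrogen, and it is double-bonded to S1. Partner A is `[CH2:3]=[CH:6][C:7](=[CH2:5])Cl`, which bears C3, C5, C6 and C7, and partner B is `C[CH:8]=[S:1]`, which bears S1 and C8. As drawn, from left to right, this step is a hetero-Diels-Alder reaction of a diene with a thiocarbonyl compound.

Now read across the arrow to `C[C@@H:8]1[CH2:5][C:7](Cl)=[CH:6][CH2:3][S:1]1`. Two bonds form, C5-C8 and C3-S1, and a six-membered ring closes around S1. C8-S1 drops to a single bond. C5-C7 and C6-C3 each drop to a single bond, and C7-C6 rises to a double bond. That leaves the chlorine on a ring double bond. Two things are open: how the transition state looks, and what the step costs.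

Take the geometry to begin with. The saddle point shows lengths of 2.29 Å for C5-C8 and 2.56 Å for C3-S1 at the transition state. For comparison, the finished ring has C5-C8 at 1.54 Å at the product end of the path and C3-S1 at 1.85 Å. Lengths of two different kinds of bond are hard to compare directly, and bond orders help here: charges are IAO charges and bond orders are Wiberg bond orders in the IAO basis, at B3LYP-D3(BJ)/def2-SVP. Which of the two new bonds has come further? The saddle point has a C5-C8 bond order of 0.32 at the transition state and a C3-S1 bond order of 0.30. C5-C8 and C3-S1 are about equally far along at the transition state. Where does that place the saddle point on the path? This is an early transition state, and the path runs in one stage.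

Which partner gives electrons? In the calculation, partner A has given up 0.11 e of charge at the transition state, and partner B has taken up 0.11 e of charge at the transition state.

Now for the energies: here the level is ωB97M-V/def2-TZVP//B3LYP-D3(BJ)/def2-SVP in the gas phase, energies are told in enthalpy and a barrier is measured from the separated molecules, save where something else is named. How high is the barrier? The calculation gives a barrier of 11.9 kcal/mol above the separated molecules, in enthalpy at ωB97M-V/def2-TZVP//B3LYP-D3(BJ)/def2-SVP in the gas phase. What does it cost to bend each partner into shape? The electronic distortion energy of partner A at B3LYP-D3(BJ)/def2-SVP in the gas phase, 13.4 kcal/mol, is larger than that of partner B, 5.7 kcal/mol. Set against the attraction between the partners, the 13.4 kcal/mol of electronic energy to distort partner A, the 5.7 kcal/mol of electronic energy to distort partner B and the electronic interaction energy of -14.2 kcal/mol between them add up to the barrier of 4.9 kcal/mol in electronic energy above the separated molecules at B3LYP-D3(BJ)/def2-SVP in the gas phase.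

Where does the step end? It closes with a -41.0 kcal/mol reaction energy between the separate, relaxed molecules of the two sides, in enthalpy at ωB97M-V/def2-TZVP//B3LYP-D3(BJ)/def2-SVP in the gas phase.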